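Start with what the drawing shows. In `[H]/N=C(/N)[N@@H+:7]([O-:8])[C:5](C)(C)[NH2:1]` the carbon C5 carries two methyl groups, the amino nitrogen N1 and the nitrogen N7. N7 bears a formal positive charge, one hydrogen, the negatively charged oxygen O8 and the carbon of the amidine unit. N1 holds two hydrogens, and H1 is one of them. Reading along the chain, H1 sits on N1, N1 on C5, C5 on N7 and N7 on O8, so the proton and the oxygen that takes it are linked through three atoms.

The products are the imine `C[C:5](C)=[NH:1]` and the hydroxylated guanidine `[H]/N=C(/N)[NH:7][OH:8]`. To get there, N1-H1 breaks and O8-H1 forms, which moves the proton from the amine to the oxide oxygen. C5-N7 breaks, and that splits the molecule into two parts. C5-N1 rises to a double bond, which gives the imine. The formal charges on N7 and O8 are gone in the product as drawn.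

For somebody who wants to know whether this compound can be kept, the question is plain: how high is the barrier to this fragmentation, and how does the number depend on the level that is asked? All structures, the saddle point and the minima on either side of it, come from one optimisation, and the other levels are single points on those structures. A word on conventions: energies are given in electronic energy at B3LYP-D3(BJ)/def2-SVP in the gas phase, unless something else is named, and a barrier is counted from the minimum at the reactant end of the path.

At the geometry's own level the fragmentation has a barrier in electronic energy above the minimum at the reactant end of the path at B3LYP-D3(BJ)/def2-SVP in the gas phase that comes to 2.9 kcal/mol. The energy change that goes with it is a -11.5 kcal/mol reaction energy in electronic energy between the minima at the two ends of the path at B3LYP-D3(BJ)/def2-SVP in the gas phase.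

What is the effect of leaving out the dispersion term? The calculation then gives a barrier in electronic energy above the minimum at the reactant end of the path at B3LYP/def2-SVP//B3LYP-D3(BJ)/def2-SVP in the gas phase that comes to 2.6 kcal/mol. Put as a shift, at B3LYP-D3(BJ)/def2-SVP, in electronic energy, the D3(BJ) dispersion term moves the barrier, counted from the minimum at the reactant end of the path, by 0.3 kcal/mol, which counts as about the same. The reaction energy appears as a -13.7 kcal/mol reaction energy in electronic energy between the minima at the two ends of the path at B3LYP/def2-SVP//B3LYP-D3(BJ)/def2-SVP in the gas phase.

Next come the two levels with the triple-zeta basis set. What do they make of the same saddle point? One of them yields a barrier in electronic energy above the minimum at the reactant end of the path at M06-2X/def2-TZVP//B3LYP-D3(BJ)/def2-SVP in the gas phase that comes to 9.9 kcal/mol. As for the shift, set against B3LYP-D3(BJ)/def2-SVP, M06-2X/def2-TZVP//B3LYP-D3(BJ)/def2-SVP raises the barrier, counted from the minimum at the reactant end of the path, by 7.0 kcal/mol, both in electronic energy in the gas phase. With it goes a -9.9 kcal/mol reaction energy in electronic energy between the minima at the two ends of the path at M06-2X/def2-TZVP//B3LYP-D3(BJ)/def2-SVP in the gas phase.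

The remaining level returns a barrier in electronic energy above the minimum at the reactant end of the path at ωB97M-V/def2-TZVP//B3LYP-D3(BJ)/def2-SVP in the gas phase that comes to 9.5 kcal/mol. Its products come with a -10.1 kcal/mol reaction energy in electronic energy between the minima at the two ends of the path at ωB97M-V/def2-TZVP//B3LYP-D3(BJ)/def2-SVP in the gas phase. As for its shift, set against B3LYP-D3(BJ)/def2-SVP, ωB97M-V/def2-TZVP//B3LYP-D3(BJ)/def2-SVP raises the barrier, counted from the minimum at the reactant end of the path, by 6.6 kcal/mol, both in electronic energy in the gas phase.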